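`CC(=O)/[CH:4]=[N+:5](/C)[O-:8].CCC[CH:1]=[CH2:6]`

One position varies in this series, the group on C1 of the alkene, and five groups are tried there: propyl, cyclopropyl, methoxymethyl, acetamido and allyl. The dipole stays the same throughout. What do the five reactions have in common?

The propyl member shows it as drawn: `CC(=O)/[CH:4]=[N+:5](/C)[O-:8].CCC[CH:1]=[CH2:6]>>CCC[C@H:1]1[O:8][N:5](C)[C@H:4](C(C)=O)[CH2:6]1`. The dipole `CC(=O)/[CH:4]=[N+:5](/C)[O-:8]` has C4 double-bonded to N5; N5 also bears a methyl group and O8, and C4 bears a carbonyl group. The alkene `CCC[CH:1]=[CH2:6]` offers C1 and its methylene end C6. Two bonds form, C4-C6 and O8-C1, and the reacting atoms C4, N5, O8, C1 and C6 form a ring of five atoms. C4-N5 drops to a single bond, and C6-C1 drops to a single bond. Every member makes the same bonds, under the same labels.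

Where does the varied group sit relative to these atoms? It sits on C1 itself, the carbon that takes up O8. Four of the alkenes attach it through carbon: the open chain of `[CH2:6]=[CH:1]CCC`, the three-membered ring of `[CH2:6]=[CH:1]C1CC1`, the chain of `[CH2:6]=[CH:1]COC` with an oxygen separated from C1 by one carbon, and the chain of `C=CC[CH:1]=[CH2:6]` with a second double bond separated from C1 by one carbon. The fifth alkene, `C=CNC(C)=O`, attaches it through nitrogen, and that nitrogen carries a carbonyl group.

How high is each barrier? Unless the sentence names something else, read every energy as electronic energy at ωB97M-V/def2-TZVP on geometries from B3LYP-D3(BJ)/def2-SVP in the gas phase and every barrier as measured from the separated molecules. The members are compared by their endo transition states, and the exo ones are left out. In the calculation, in rising order of the barrier in electronic energy above the separated molecules at ωB97M-V/def2-TZVP//B3LYP-D3(BJ)/def2-SVP in the gas phase: the methoxymethyl member, 12.8 kcal/mol, and the propyl member, 13.2 kcal/mol, and the cyclopropyl member, 13.5 kcal/mol, and the acetamido member, 13.6 kcal/mol, and the allyl member, 13.7 kcal/mol, about the same. Between them, the five members span a range of 0.9 kcal/mol between the lowest and the highest value of the barrier in electronic energy above the separated molecules at ωB97M-V/def2-TZVP//B3LYP-D3(BJ)/def2-SVP in the gas phase in the series.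

Which other quantity changes from member to member? Take the reaction energy of the whole step. For these five reactions, in rising order of the reaction energy in electronic energy between the separate, relaxed molecules of the two sides at ωB97M-V/def2-TZVP//B3LYP-D3(BJ)/def2-SVP in the gas phase: the methoxymethyl member, -36.3 kcal/mol, and the allyl member, -35.4 kcal/mol, and the propyl member, -35.3 kcal/mol, about the same; the cyclopropyl member, -34.1 kcal/mol; the acetamido member, -32.7 kcal/mol.

Now the transition states. By bond order is meant the Wiberg bond order in the IAO basis, at B3LYP-D3(BJ)/def2-SVP. What length does each of the two forming bonds have at the saddle point? In rising order of the length of C4-C6 at the transition state: the acetamido member, 2.08 Å; the cyclopropyl member, 2.15 Å, and the methoxymethyl member, 2.16 Å, and the allyl member, 2.18 Å, and the propyl member, 2.18 Å, about the same. In rising order of the length of O8-C1 at the transition state: the methoxymethyl member, 2.08 Å, and the propyl member, 2.08 Å, and the allyl member, 2.09 Å, and the cyclopropyl member, 2.11 Å, about the same; the acetamido member, 2.16 Å.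

How evenly do the two bonds change? Computed across the series, in rising order of the synchronicity at the transition state: the acetamido member, 0.86; the cyclopropyl member, 0.95, and the allyl member, 0.98, and the methoxymethyl member, 0.98, and the propyl member, 0.99, about the same. Member by member, at the transition state of the propyl member, C4-C6 and O8-C1 are about equally far along, and at the transition state of the cyclopropyl member, C4-C6 and O8-C1 are about equally far along.

Where on the path does each transition state stand? The transition state of the propyl member is early, the transition state of the methoxymethyl member is early, and the transition state of the allyl member is early. The transition state of the cyclopropyl member is central, and the transition state of the acetamido member is central.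

What does that come to in bond order for the propyl and acetamido members? On average the two forming bonds stand at 39% of their change in bond order at the transition state of the propyl member, and on average the two forming bonds stand at 41% of their change in bond order at the transition state of the acetamido member.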